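`COc1cccc([C:3]2=[C:1](C(F)(F)F)[CH2:2][O:7][C:8](=O)[CH2:5]2)c1`

Two bonds have to break in this reaction, C5-C8 and C2-O7, and no pair of atoms that starts apart has to be joined. The complete change, with its atoms labelled, is `COc1cccc([C:3]2=[C:1](C(F)(F)F)[CH2:2][O:7][C:8](=O)[CH2:5]2)c1>>COc1cccc([C:3]([C:1](C(F)(F)F)=[CH2:2])=[CH2:5])c1.O=[C:8]=[O:7]`.

The reactant, `COc1cccc([C:3]2=[C:1](C(F)(F)F)[CH2:2][O:7][C:8](=O)[CH2:5]2)c1`, is a six-membered ring of five carbon atoms and one oxygen atom, and an ester group is built into that ring. Going round it from the ester carbon, C8 carries the carbonyl oxygen outside the ring and is bonded to the ring oxygen O7. O7 is bonded to the methylene carbon C2, and C2 to C1. C1 is joined to C3 by the one carbon-carbon double bond of the ring, and C3 is bonded to the second methylene carbon, C5, which is bonded back to C8.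

Each carbon of that double bond carries one group. C1 bears a trifluoromethyl group. C3 bears a phenyl ring with a methoxy group meta to its point of attachment. C2 and C5 each carry two hydrogens.

In the same step C5-C3 rises to a double bond, C1-C2 rises to a double bond, C3-C1 drops to a single bond, and O7-C8 rises to a double bond. C8 departs with both ester oxygens as carbon dioxide, `O=C=O`. The four carbons C5, C3, C1 and C2 stay connected in that order and make up the open chain of the diene `[CH2:5]=[C:3]([C:1](=[CH2:2])C(F)(F)F)c1cccc(OC)c1`. C5 and C2 are now its two methylene ends. The aryl ring stays on C3 with its methoxy group, and the trifluoromethyl group stays on C1, so these two groups stand on neighbouring inner carbons of the diene.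

A card of this reaction's class is counted over 38 reactions that we have computed ourselves, each with a path that joins its two ends; each is, as drawn, a retro-hetero-Diels-Alder loss of carbon dioxide from a 3,6-dihydro-2-pyranone to a diene; all of them start from a 3,6-dihydro-2-pyranone with groups at positions 4 and 5, and have an aryl or hetaryl group as their varied group. A barrier counts from the minimum at the reactant end of the path; all energies are electronic, at ωB97M-V/def2-TZVP//B3LYP-D3(BJ)/def2-SVP in the gas phase. From 43.0 kcal/mol to 48.5 kcal/mol run the middle eight tenths of the card's barriers; the median of all is 44.5 kcal/mol. As an estimate for a member left out, the median of the others has a mean absolute error of 1.7 kcal/mol; for 71% of the members it lies within two kcal/mol. Left out in its turn, this reaction is given 44.6 kcal/mol. Its calculated barrier is 42.5 kcal/mol. This barrier lies under the lower end of the span in which eight of ten of the card's barriers lie. The estimate came out 2.1 kcal/mol too high, a miss about as large as the card's mean error of 1.7 kcal/mol. At the saddle point, for C5-C8 eight of ten of the card's reactions have 1.70 Å to 1.78 Å, the card estimates 1.75 Å, and the calculation gives 1.74 Å; for C2-O7 eight of ten of the card's reactions have 2.17 Å to 2.25 Å, the card estimates 2.22 Å, and the calculation gives 2.22 Å. Judged by how far the bond changes have come, the transition state is central.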